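In `[CH:1]#[N+:2][CH2-:9].C1COC([C:4]#[N:6])O1>>C1COC([C:4]2=[N:6][CH2:9][N:2]=[CH:1]2)O1`, no bond has to be broken outright, and two have to be made: C1-C4 and C9-N6. As drawn, from left to right, this step is a 1,3-dipolar cycloaddition of a nitrile ylide to a cyano group. The nitrile ylide `[CH:1]#[N+:2][CH2-:9]` is a chain of three heavy atoms. C1 bears one hydrogen and is joined to N2 by a triple bond; N2 carries a formal positive charge and a single bond to C9, a methylene carbon with a formal negative charge. The other molecule, `[N:6]#[C:4]C1OCCO1`, is a saturated five-membered ring of three carbons and two oxygens. The ring carbon between the two oxygens bears one hydrogen and the cyano group. C4 is the carbon of that group, bonded to this ring carbon, and N6 is its terminal nitrogen, joined to C4 by a triple bond and bearing no other atom. The product `[CH:1]1=[N:2][CH2:9][N:6]=[C:4]1C1OCCO1` holds a new five-membered ring made of C1, N2, C9, N6 and C4, with a double bond between C1 and N2, a double bond between C4 and N6, and no formal charges. In it C9 is a methylene carbon between two nitrogens, and C4 bears the oxygen-containing ring. Measured from the separated molecules, the two barriers share one level, B3LYP-D3(BJ)/def2-SVP, which also gave geometries and harmonic frequencies; each gas counts as ideal, 1 atm, 298.15 K; in this class two molecules meet at the saddle point. A free energy of activation holds more than the electronic barrier: the changes in zero-point energy and thermal enthalpy, and the entropy change times minus the temperature. This step's barrier goes from 2.4 kcal/mol in electronic energy to 15.1 kcal/mol in free energy: by +12.7 kcal/mol. Taken alone the entropy term amounts to +11.8 kcal/mol; joining two freely moving molecules into one unit at the saddle point trades translation and rotation for vibration. The class is counted over 34 steps: their median correction is +13.3 kcal/mol, and four in five of them fall between +12.7 kcal/mol and +14.2 kcal/mol; the step told here lies at the lower end of that range. The electronic barrier of a further step, raised by 13.3 kcal/mol, estimates the barrier in free energy; the margin, 0.9 kcal/mol, was enough for at least four in five counted steps. Tried on this step: 2.4 kcal/mol and 13.3 kcal/mol add up to 15.7 kcal/mol; the calculation gives 15.1 kcal/mol: 0.6 kcal/mol off, inside the margin.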